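Student: How do I think this step through from the drawing, `C1CC1[N+:2](=[CH2:6])[O-:7].N#CC[N:4]=[CH2:3]>>N#CC[N:4]1[O:7][N:2](C2CC2)[CH2:6][CH2:3]1`?

Tutor: Begin with the groups around the reacting atoms. Partner A is `[CH2:6]=[N+:2]([O-:7])C1CC1`, which bears N2, C6 and O7, and partner B is `[CH2:3]=[N:4]CC#N`, which bears C3 and N4. N2 carries the cyclopropyl group and a formal positive charge, O7 carries a formal negative charge, and C6 is a methylene end double-bonded to N2. On the other molecule, C3 is a methylene end double-bonded to N4, and N4 carries the cyanomethyl group.

The step drawn here, read from left to right, is a 1,3-dipolar cycloaddition of a nitrone to an imine. This way round is computed here as a rival to the other one; whether partners of these two kinds take it in an experiment is not said here.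

Two bonds form, C6-C3 and O7-N4. C6-N2 drops to a single bond, and C3-N4 drops to a single bond as well. That leaves several things open. How far apart are the new partners at the transition state? Does one new bond run ahead of the other? Which molecule gives up electrons? And how high is the climb?

Take the distances. The optimised structure shows lengths of 1.87 Å for C6-C3 and 2.23 Å for O7-N4 at the transition state. The finished ring has C6-C3 at 1.55 Å at the product end of the path and O7-N4 at 1.54 Å.

Now the progress of each bond. By bond order is meant the Wiberg bond order in the IAO basis, by charge the IAO charge, at B3LYP-D3(BJ)/def2-SVP. C6-C3 has covered 60% of the way to its product bond order at the transition state, and O7-N4 has covered 35% of the way to its product bond order. As for the sequence, along the path C6-C3 changes before O7-N4, and the path runs in one stage. Where does this point lie between the two ends? This is a central transition state, with a synchronicity of 0.73 at the transition state.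

Which way do the electrons go? Look at the frontier orbitals of the two molecules: the gap from the HOMO of partner A to the LUMO of partner B at B3LYP-D3(BJ)/def2-SVP, 5.2 eV, is smaller than the gap from the HOMO of partner B to the LUMO of partner A at B3LYP-D3(BJ)/def2-SVP, 7.0 eV. In the calculation, partner A has given up 0.15 e of charge at the transition state, and partner B has taken up 0.15 e of charge at the transition state.

That brings us to the energy. Energies are given in electronic energy at ωB97M-V/def2-TZVP//B3LYP-D3(BJ)/def2-SVP in the gas phase, unless something else is named, and a barrier is counted from the separated molecules. The climb comes out as a 15.4 kcal/mol barrier in electronic energy above the separated molecules at ωB97M-V/def2-TZVP//B3LYP-D3(BJ)/def2-SVP in the gas phase. Where does the step end? The calculation closes it with a reaction energy of -3.2 kcal/mol in electronic energy between the separate, relaxed molecules of the two sides at ωB97M-V/def2-TZVP//B3LYP-D3(BJ)/def2-SVP in the gas phase.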